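`c1ccc([C:5]2=[C:1](C3CCC3)[C:6](=[O:8])[C:4](=[O:3])[O:2]2)cc1>>[O+:3]#[C-:4].c1ccc([C:5](=[O:2])[C:1](C2CCC2)=[C:6]=[O:8])cc1`

`c1ccc([C:5]2=[C:1](C3CC3)[C:6](=[O:8])[C:4](=[O:3])[O:2]2)cc1>>[O+:3]#[C-:4].c1ccc([C:5](=[O:2])[C:1](C2CC2)=[C:6]=[O:8])cc1`

One class holds both reactions shown: taken from left to right as drawn, either one is a loss of carbon monoxide from a furan-2,3-dione to an alpha-oxoketene.

Same in both the cyclobutyl member and the cyclopropyl member: the left-hand side is one molecule, a five-membered ring of C5, C1, C6, C4 and O2. C5 carries a phenyl group and shares the ring's carbon-carbon double bond with C1, while C6 and C4 are the two adjacent carbonyl carbons, with O8 on C6 and O3 on C4. The right-hand side is two molecules: carbon monoxide, built from C4 and O3, and the alpha-oxoketene, an open chain with the phenyl ketone at C5 and the ketene unit at C6.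

Two ring bonds are gone on the right: O2-C4 breaks and C4-C6 breaks. O2-C5 rises to a double bond, which makes O2 the ketone oxygen. C1-C5 drops to a single bond. C6-C1 rises to a double bond. C4-O3, drawn double on the left, is the triple bond of carbon monoxide on the right.

The one group changed is the one on C1: a four-membered carbon ring in the cyclobutyl member, a three-membered carbon ring in the cyclopropyl member. It sits directly on C1 on both sides, and C1 is an atom whose bonds change. On the left, C1 is the ring atom between C5 and C6; on the right, it is the chain carbon between the ketone carbon C5 and the ketene carbon C6. Of the bonds that break, C4-C6 starts at a neighbour of C1, and O2-C4 lies one bond further off.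

For both members the reaction energy is taken between the separate, relaxed molecules of the two sides, right-hand side less left-hand side; lower means more negative or less positive, and a lower member is named only where the two differ by more than 1.0 kcal/mol; reactants and products keep the structures optimised at B3LYP-D3(BJ)/def2-SVP, at whichever level their energy is computed; only the level changes; the reaction energies stay electronic and in the gas phase.

For the reaction energy at B3LYP-D3(BJ)/def2-SVP the calculation returns 24.0 kcal/mol for the cyclobutyl member and 25.3 kcal/mol for the cyclopropyl member; the two differ by 1.3 kcal/mol, with the cyclobutyl member the lower.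

At ωB97M-V/def2-TZVP the cyclobutyl member shows a reaction energy of 15.9 kcal/mol, the cyclopropyl member one of 16.4 kcal/mol: a difference of 0.5 kcal/mol, too close to call.

The difference, the cyclopropyl member's reaction energy less the cyclobutyl member's, is itself a reaction energy: that of a formal exchange, the cyclopropyl member's reaction run forwards and the cyclobutyl member's run backwards.

The step from B3LYP-D3(BJ)/def2-SVP to ωB97M-V/def2-TZVP changes the reaction energy of the cyclobutyl member by -8.1 kcal/mol and that of the cyclopropyl member by -8.9 kcal/mol: the difference goes from +1.3 kcal/mol to +0.5 kcal/mol, a change of 0.8 kcal/mol.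

For 345 pairs from 238 reactions of the class, one reaction energy shifts by 8.0 kcal/mol and a pair's difference by 0.5 kcal/mol (median sizes); in eight pairs out of ten the difference changes by 1.8 kcal/mol at most; 200 pairs can be ranked at B3LYP-D3(BJ)/def2-SVP, and at ωB97M-V/def2-TZVP the ranking is unchanged in 177, reversed in none and lost, as too close, in 23; this pair was itself counted.

On a further pair from this class, no correction is applied: the difference at B3LYP-D3(BJ)/def2-SVP is taken over at ωB97M-V/def2-TZVP, and eight times out of ten that misses by 1.8 kcal/mol or less; the ranking is kept in 177 of 200 ranked pairs; single reaction energies are shifted at least twice as much, 8.0 kcal/mol against 0.5 kcal/mol in the median; the accuracy of either level is not what these counts test.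

Carried over unchanged, this pair's difference would be off by 0.8 kcal/mol, within the 1.8 kcal/mol allowed; and a ranking is possible at B3LYP-D3(BJ)/def2-SVP (the cyclobutyl member lower) but not at ωB97M-V/def2-TZVP.

How often such an estimate holds was counted on some computed cases of the class; for further cases it may hold less often.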